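Bonds to make and break in this step, as drawn: `c1(O)c(cc([C@@H]2CC(c3oc4c(cccc4)c3)=NN2C(N(C[CH:4]=[CH2:6])c2[c:2]c(c(O)cc2)OC)=O)cc1)OC>>c1(c(ccc2[c:2]1[C@H:4]([CH2:6])CN2C(=O)N1[C@H](c2cc(c(O)cc2)OC)CC(=N1)c1oc2ccccc2c1)O)OC`. C4-C2 forms, no bond breaks, and C6-C4 drops to a single bond. In kind, the step is a closure of a five-membered ring by an aryl radical at an allyl group.

What sits around the reacting atoms? C2 is the radical carbon of the aryl ring. One ring neighbour of C2 carries the methoxy group, the other carries the nitrogen that bears the allyl group and the carbonyl. C4 is the inner alkene carbon, joined to a methylene on that nitrogen, and C6 is the terminal one. The new ring in the product is five-membered and shares an edge with the aryl ring. In the product the radical carbon is C6, a methylene group outside that ring.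

How close do C4 and C2 come at the transition state? How much has C6-C4 stretched there, compared with the two minima? The transition state has C4-C2 measuring 2.26 Å in the transition structure, with a C6-C4 length of 1.35 Å at the saddle point. For comparison, the alkene carries C6-C4 at 1.32 Å in the path's first minimum. The new ring carries a C4-C2 separation of 1.51 Å at the product end, beside C6-C4 of length 1.48 Å at the path's end.

How high does the barrier lie, and where does the step finish in energy? A neural network potential named OrbMol v2 yielded the coordinates and energies. For the energies, the zero is the reactant-side minimum, with gas-phase free energy (low modes treated after Grimme, at 298 K and 1 atm). The climb to the transition state comes out as a barrier of 3.2 kcal/mol. Across the whole step the computation finds a -34.3 kcal/mol reaction energy, from one end of the path to the other. The path was traced from a single starting conformer. The potential approximates ωB97M-V in def2-TZVPD.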